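Notes to self on one step: `c1ccc(-[c:1]2[c:4]([O:2][CH2:5][CH:10]=[CH2:7])cc[cH:11][cH:9]2)nc1>>C1=C[CH:11]=[CH:9][C@:1](c2ccccn2)([CH2:7][CH:10]=[CH2:5])[C:4]1=[O:2]`.

The forecaster thought at once about C1, the ring carbon that would take the allyl end and already bore the pyridyl group.

As drawn, from left to right, this step is a Claisen-type [3,3]-sigmatropic rearrangement of an allyl vinyl or allyl aryl ether, sulfide or amine.

Reading the drawing: O2 links C4 of the benzene ring to the allyl chain C5, C10, C7, and C1 is the ring neighbour of C4. C1-C7 forms and O2-C5 breaks. C4-O2 rises to a double bond, C5-C10 rises to a double bond, and C10-C7 drops to a single bond. In the ring, C1-C4 and C9-C1 drop to single bonds and C11-C9 rises to a double bond. That leaves a six-membered dienone with the pyridyl group and the allyl group both on C1.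

The forecaster reasoned that the new bond would create a fully substituted carbon, with no proton shift available to restore the benzene ring. It reasoned that the dienone should lie uphill, and it argued that the transition state should partly reflect that dienone. The barrier should then sit above that of an allyl aryl ether with a free ortho carbon. For the two bonds in play, the forecaster expected a stretched O2-C5 and a C1-C7 that would stay the longer of the pair. It reasoned that carbon-carbon bonds should be intrinsically longer, and it thought the ring carbon should resist pyramidalizing. The forecaster expected both bonds to have gone a matching stretch of their change. That would make the transition state central, even with an uphill product.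

Now the calculation. What follows is free energy (low modes after Grimme, 1 M) at ωB97M-V/def2-TZVP on geometries from B3LYP-D3(BJ)/def2-SVP in the gas phase, with each barrier counted from the minimum at the reactant end of the path, wherever nothing else is named. For the step as drawn, the calculation gives a barrier of 35.6 kcal/mol above the minimum at the reactant end of the path, in free energy (low modes after Grimme, 1 M) at ωB97M-V/def2-TZVP//B3LYP-D3(BJ)/def2-SVP in the gas phase. The blind forecast of 34.0 kcal/mol for the barrier in free energy (low modes after Grimme, 1 M) above the minimum at the reactant end of the path at ωB97M-V/def2-TZVP//B3LYP-D3(BJ)/def2-SVP in the gas phase turned out 1.6 kcal/mol too low, which counts as a hit. The whole step comes with a reaction energy that comes to 10.4 kcal/mol between the minima at the two ends of the path, in free energy (low modes after Grimme, 1 M) at ωB97M-V/def2-TZVP//B3LYP-D3(BJ)/def2-SVP in the gas phase.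

Next the geometry. The six atoms O2, C4, C1, C7, C10 and C5 make up the ring at the transition state, and that ring is a chair. For the forming bond the optimised structures have a C1-C7 distance of 1.59 Å at the product end of the path and a C1-C7 distance of 2.26 Å at the transition state. The forecast of 2.25 Å for C1-C7 turned out 0.01 Å too short, which counts as a hit. For the breaking bond they have an O2-C5 distance of 1.43 Å at the reactant end of the path and an O2-C5 distance of 2.24 Å at the transition state. The forecast of 2.05 Å for O2-C5 turned out 0.19 Å too short.

On to electrons. By bond order is meant the Wiberg bond order in the IAO basis, by charge the IAO charge, at B3LYP-D3(BJ)/def2-SVP. The oxygen end of the breaking bond carries -0.37 e on O2 at the reactant end of the path and -0.47 e on O2 at the transition state. Its carbon end carries -0.04 e on C5 at the reactant end of the path and -0.16 e on C5 at the transition state.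

The benzene ring part of the structure has a C1-C4 bond order of 1.14, a C9-C1 bond order of 1.23 and a C11-C9 bond order of 1.59. The allyl chain has a C5-C10 bond order of 1.56 and a C10-C7 bond order of 1.41. The oxygen link to the ring has a C4-O2 bond order of 1.47. The two drawn bonds come in with a C1-C7 bond order of 0.32 and an O2-C5 bond order of 0.23.

How far along is each of those two? C1-C7 has made 36% of its change in bond order, and O2-C5 has made 75% of its change in bond order. The forecaster's guess of matching progress for the two bonds does not hold. The path runs in one stage, and along the path O2-C5 changes before C1-C7. O2-C5 is further along than C1-C7 at the transition state. The two forming and breaking bonds have made 55% of their change in bond order on average at the transition state. The blind forecast that the transition state would be central holds: the transition state is central.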